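Take the bonds to be made and broken in `CC(C)(C)[C@@H:5]([CH:7]=[CH2:4])[O:6][C:8]#[N:9]>>CC(C)(C)/[CH:5]=[CH:7]\[CH2:4][N:9]=[C:8]=[O:6]`: N9-C4 forms and O6-C5 breaks. The step drawn here, read from left to right, is a [3,3]-sigmatropic rearrangement of an allylic cyanate or thiocyanate to an isocyanate or isothiocyanate.

What are you starting from? The reactant `[CH2:4]=[CH:7][C@@H:5]([O:6][C:8]#[N:9])C(C)(C)C` is an allylic cyanate. C5 is drawn as a stereocentre, and it carries one hydrogen, a tert-butyl group, O6 and a vinyl group made of C7 and C4. O6 is joined to C8, and C8 is joined to N9 by a triple bond, which gives you a cyano group on oxygen. Nitrogen N9 is the open end of that chain, and C4, a terminal methylene bearing two hydrogens, is the open end of the vinyl group.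

Which atoms take part? Walk from C5 through O6 and C8 to N9, then on to C4 and C7, and you are back at C5: at the saddle point these reacting atoms form a ring of six atoms. The tert-butyl group stands outside that ring, attached to C5.

What happens to the other bonds among these atoms? C8-O6 rises to a double bond, and C5-C7 rises to a double bond. N9-C8 drops to a double bond, and C7-C4 drops to a single bond.

Now read the product, `CC(C)(C)/[CH:5]=[CH:7]\[CH2:4][N:9]=[C:8]=[O:6]`. The stereocentre at C5 is gone: C5 is an alkene carbon bearing the tert-butyl group and one hydrogen, and that group is drawn on the same side of the new double bond as C4. C4 is now a methylene carrying N9, and O6 is the terminal atom of the isocyanate group.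

Electronic energies in the gas phase, barriers from the reactant at its lowest located minimum; both levels on geometries from B3LYP-D3(BJ)/def2-SVP. -2.1 kcal/mol: by so much this step's barrier moves from M06-2X/def2-TZVP, 24.9 kcal/mol, to ωB97M-V/def2-TZVP, 22.8 kcal/mol. Of its class 165 steps are computed alike: for them that move has a median of -2.2 kcal/mol, and eight of ten lie between -2.8 kcal/mol and -1.1 kcal/mol: this step lies inside that span. Add the class's median to a barrier at M06-2X/def2-TZVP: in eight of ten or more of these steps the sum lay within 1.1 kcal/mol of the barrier at ωB97M-V/def2-TZVP; on a next step of the class allow for as much. This step's own sum, 22.7 kcal/mol, misses its barrier at ωB97M-V/def2-TZVP by 0.1 kcal/mol: within the allowance; taken as it is, the barrier at M06-2X/def2-TZVP misses that at ωB97M-V/def2-TZVP by 2.1 kcal/mol; this step is itself among the 165 steps counted.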